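We begin at the reactant end of the path, at the left side of this line: `Clc1ccccc1[N:4]=[N+:9]=[N-:3].CC(=O)[C:2]#[CH:5]>>CC(=O)[c:2]1[n:4](-c2ccccc2Cl)[n:9][n:3][cH:5]1`. Let us take that left side slowly. The azide `[N-:3]=[N+:9]=[N:4]c1ccccc1Cl` is a chain of three nitrogens, N4, N9 and N3, in that order. N4 is the nitrogen bonded to the benzene ring, and the chlorine stands on the ring carbon next to the one that carries N4. N9, in the middle, has a formal positive charge, and N3, at the end of the chain, has a formal negative charge. The alkyne `[CH:5]#[C:2]C(C)=O` has two atoms that concern us, C2 and C5, joined by the triple bond. C2 carries the acetyl group, and C5 carries a hydrogen.

The step drawn here, read from left to right, is a 1,3-dipolar cycloaddition of an azide to an alkyne.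

Now the right side. The product `CC(=O)[c:2]1[cH:5][n:3][n:9][n:4]1-c1ccccc1Cl` holds a five-membered ring of three nitrogens and two carbons. Walking round that ring, we pass N4, N9, N3, C5 and C2, and then we are back at N4. Two bonds form to close it, N4-C2 and N3-C5. C2 keeps its acetyl group and N4 keeps its benzene ring, and these two atoms are neighbours in the ring, so the two groups stand on adjacent ring positions. C5 keeps its hydrogen. C2-C5 and N9-N3 both remain links of the ring. Every atom on the left is there on the right.

To follow these atoms along the path we need two conventions. By bond order is meant the Wiberg bond order in the IAO basis, by charge the IAO charge. Unless something else is named, barriers are counted from the complex of the two partners and given in electronic energy, in the gas phase, at B3LYP-D3(BJ)/def2-SVP.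

Let us look at the pairs N4 with C2 and N3 with C5: the point at 1% of the stretch of the path in which the bonds change has an electronic energy at B3LYP-D3(BJ)/def2-SVP in the gas phase of 9.9 kcal/mol above the complex of the two partners, with 2.51 Å for N4-C2 (bond order 0.06), 2.46 Å for N3-C5 (0.08).

Where does the transition state lie? The transition state lies at 31% of the stretch of the path in which the bonds change.

And how high is it? In the calculation the climb comes to a 17.4 kcal/mol barrier above the complex of the two partners, in electronic energy at B3LYP-D3(BJ)/def2-SVP in the gas phase. Beside it stands a 20.4 kcal/mol barrier above the complex of the two partners, in electronic energy at ωB97M-V/def2-TZVP//B3LYP-D3(BJ)/def2-SVP in the gas phase.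

How far have the two forming bonds come at that transition state? Early or late is judged here by the bond orders: on average the two forming bonds have come 23% of their way at the transition state (early under 40%, late over 60%), which makes it early; the place on the way, in per cent of the stretch, is a second measure. Along the path the bonds change in one stage.

Now we return to the same two pairs, N4 with C2 and N3 with C5: the point at 76% of the stretch of the path in which the bonds change has an electronic energy at B3LYP-D3(BJ)/def2-SVP in the gas phase of 18.4 kcal/mol below the complex of the two partners, with 1.78 Å for N4-C2 (bond order 0.83), 1.48 Å for N3-C5 (1.10). From the point at 76% of that stretch the energy has 46.8 kcal/mol yet to fall to the minimum at the product end of the path. The calculation gives a reaction energy that comes to -65.2 kcal/mol between the minima at the two ends of the path, in electronic energy at B3LYP-D3(BJ)/def2-SVP in the gas phase.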